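`[CH2:8]=[N+:2]=[N-:1].O=[N+]([O-])c1cccc([C:5]#[CH:6])c1`

Five atoms make up the ring in which the bonds of this step change: C8, N2 and N1 from one partner, C5 and C6 from the other. As drawn, the reaction is `[CH2:8]=[N+:2]=[N-:1].O=[N+]([O-])c1cccc([C:5]#[CH:6])c1>>O=[N+]([O-])c1cccc([C:5]2=[CH:6][N:1]=[N:2][CH2:8]2)c1`. As drawn, from left to right, this step is a 1,3-dipolar cycloaddition of a diazo compound to an alkyne. The diazo compound `[CH2:8]=[N+:2]=[N-:1]` contributes a chain of three atoms: the methylene carbon C8, the central nitrogen N2, which carries the formal positive charge, and the terminal nitrogen N1, which carries the formal negative charge. The alkyne `[CH:6]#[C:5]c1cccc([N+](=O)[O-])c1` contributes its two triply bonded carbons. C6 is the terminal one and holds a hydrogen; C5 is joined to a benzene ring, and that ring bears a nitro group in the meta position. The nitro group stands outside the ring of five atoms and is drawn alike on both sides.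

Two bonds form, C8-C5 and N1-C6, and they join the two ends of the chain to the two alkyne carbons. In the drawn product C8-N2 drops to a single bond, C5-C6 is a double bond, and N1 and N2 are joined by a double bond, with both formal charges of the diazo unit gone. C8 has become a ring methylene between N2 and C5.

What the structures leave open is how high the barrier stands and where along the path the transition state lies. Throughout, the level is B3LYP-D3(BJ)/def2-SVP in the gas phase and the energies are given in electronic energy, unless something else is named; a barrier is counted from the complex of the two partners. Here, by bond order is meant the Wiberg bond order in the IAO basis, by charge the IAO charge.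

The two distances to watch are C8-C5 and N1-C6. 2% into the stretch of the path in which the bonds change, the electronic energy at B3LYP-D3(BJ)/def2-SVP in the gas phase stands at 11.0 kcal/mol above the complex of the two partners; C8-C5 is 2.66 Å long (bond order 0.07), N1-C6 is 2.59 Å long (0.06). Where on this stretch does the transition state lie? The transition state comes at 33% of the stretch of the path in which the bonds change. How high does it stand? The calculation gives the step an 18.4 kcal/mol barrier in electronic energy above the complex of the two partners at B3LYP-D3(BJ)/def2-SVP in the gas phase, with a 20.1 kcal/mol barrier in electronic energy above the complex of the two partners at ωB97M-V/def2-TZVP//B3LYP-D3(BJ)/def2-SVP in the gas phase beside it. How far have the two forming bonds come at that point? The two forming bonds have made 27% of their change in bond order at the transition state, on average: by that measure (under 40% early, over 60% late) it is early; where it lies on the way, in per cent of the stretch, is another measure. Along the path the bonds change in one stage.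

The pairs to look at again are C8 with C5 and N1 with C6. 48% into the stretch of the path in which the bonds change, the electronic energy at B3LYP-D3(BJ)/def2-SVP in the gas phase stands at 13.6 kcal/mol above the complex of the two partners; C8-C5 is 2.06 Å long (bond order 0.55), N1-C6 is 2.14 Å long (0.49). At 48% of that stretch the path is not yet at its end: the energy there lies 63.9 kcal/mol above the minimum at the product end of the path. The calculation assigns the step a -50.3 kcal/mol reaction energy in electronic energy between the minima at the two ends of the path at B3LYP-D3(BJ)/def2-SVP in the gas phase.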